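Question: for the ring closure of `C[C:8](=[O:5])O[CH:4]=[C:3](C)C` to `CC1(C)O[C@@]2(C)O[C@@H]12`, how high is the barrier, how long are the two new bonds at the transition state, and where on the path does the saddle point lie?

The forecaster thought at once of an internal four-centre addition of the ester carbonyl group across the neighbouring carbon-carbon double bond. The drawn structures show what has to happen. C8-C4 forms and C3-O5 forms. C3-C4 drops to a single bond, and C8-O5 drops to a single bond as well. The four reacting atoms make up a ring of four. The ester oxygen already links C8 and C4, so a three-membered ring closes in the same step and shares an edge with the four-membered one.

The forecaster reasoned that a product made of two small fused rings would lie high in energy above the open ester. From this it expected a late transition state, and it expected the forming bonds to be fairly short there already. The forecaster argued further that the polar pairing of the two groups would join C3 to C8, and that the pairing required here would bring no stabilising separation of charge. It therefore expected the closure to behave like a forbidden four-centre process with a very high barrier. The forecaster thought that the two methyl groups on C3 would add to the cost where O5 has to arrive, and that the methyl group on C8 would add somewhat on the other side. It also reasoned that the short link through the ester oxygen would force a compressed and twisted arrangement of the four centres. For the geometry, the forecaster expected two partial bonds of similar length. It guessed that C8-C4 would be the slightly longer one, because it mistakenly thought of the carbon-carbon bond as the longer bond in the product, where that bond is in fact shortened by the three-membered ring.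

Now the calculation, geometry before energy. The saddle point is found with a single imaginary frequency of 889i cm-1, and the path has a single stage. The geometry there shows C8-C4 at 1.57 Å and C3-O5 at 2.20 Å at the transition state. For reference, the finished rings have C8-C4 measuring 1.46 Å at the product end of the path and C3-O5 measuring 1.48 Å.

How far each bond has come is read from bond orders; bond orders are Wiberg bond orders in the IAO basis and charges are IAO charges, at B3LYP-D3(BJ)/def2-SVP. By that count, the bond order of C8-C4 at the transition state, 0.70, is larger than that of C3-O5, 0.29. In terms of progress, C8-C4 has made 73% of its change in bond order at the transition state, while C3-O5 has made 32% of its change in bond order. On average the two forming bonds stand at 53% of their change in bond order. The charges at the open end of the array are 0.28 e on C3 and -0.60 e on O5.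

The remaining part of the question is the energy. As a convention, what follows is electronic energy at ωB97M-V/def2-TZVP on geometries from B3LYP-D3(BJ)/def2-SVP in the gas phase wherever nothing else is named, with each barrier counted from the minimum at the reactant end of the path. The calculation gives a barrier of 75.7 kcal/mol in electronic energy above the minimum at the reactant end of the path at ωB97M-V/def2-TZVP//B3LYP-D3(BJ)/def2-SVP in the gas phase. For the step as a whole it gives a reaction energy of 35.9 kcal/mol in electronic energy between the minima at the two ends of the path at ωB97M-V/def2-TZVP//B3LYP-D3(BJ)/def2-SVP in the gas phase.

The verdicts follow item by item. On the barrier: the blind forecast of 62.0 kcal/mol for the barrier in electronic energy above the minimum at the reactant end of the path at ωB97M-V/def2-TZVP//B3LYP-D3(BJ)/def2-SVP in the gas phase came out 13.7 kcal/mol too low. On the place of the saddle point along the path: the blind forecast that the transition state would be late does not hold: the saddle point is central. On the carbon-carbon distance: the blind forecast of 2.10 Å for C8-C4 at the transition state came out 0.53 Å too long. On the carbon-oxygen distance: the forecast of 2.00 Å for C3-O5 came out 0.20 Å too short.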